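For the step `O([C@H](C1NC[CH2:8]CN=1)C)c1c(C)cccc1C.c1c2C(=O)[N:9]([O:6])C(c2ccc1)=O>>C1(NC[CH:8]CN=1)[C@H](C)Oc1c(cccc1C)C.c1c2C([N:9]([OH:6])C(=O)c2ccc1)=O`, what is the barrier, and what are the lengths of the breaking and forming bonds at the saddle point?

The forecaster reasoned that C8 was a plain secondary carbon. The forecaster was given the structures, the changing bonds, the method and the questions, but no number. It reasoned that the amidine pi system sat too far from C8 to help the radical left there. It reasoned that the two nitrogens would pull electron density away inductively. That pull should strengthen the C8-H8 bond slightly and make it less hydridic. The forecaster judged this a poor match for the electrophilic phthalimide oxyl, with only weak polar stabilisation at the saddle point. It expected the oxygen-hydrogen bond of the hydroxy imide to be weaker than the carbon-hydrogen bond given up at C8. The forecaster concluded that the step should be clearly uphill. It assumed that the loss of soft modes and a slight drop in zero-point energy would roughly cancel. The forecaster thought that the inductive pull should push its barrier estimate slightly upward. It reasoned that an uphill step should have a late transition state. It expected H8 to sit closer to O6 than to C8 there.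

The reaction is a hydrogen atom transfer to the phthalimide N-oxyl radical.

The energies and structures were computed with the neural network potential OrbMol v2. The potential approximates ωB97M-V/def2-TZVPD. A small network trained on similar steps at the potential's target DFT level corrected each electronic energy. Throughout, gas-phase free energy (Grimme's treatment of low modes, at 298 K and 1 atm) is meant, counted from the two partners' complex.

For the step as a whole, the computation yields a 17.7 kcal/mol reaction energy from one end of the path to the other, the products lying together as one complex. The step carries a 24.3 kcal/mol barrier. The blind guess of 20.0 kcal/mol for the barrier lies 4.3 kcal/mol under the calculated value. A single conformer and arrangement of the partners was followed, and a lower one is not ruled out.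

The neighbouring bond N9-O6 has N9-O6 measuring 1.25 Å at the start of the path, an N9-O6 distance of 1.33 Å in the transition structure and an N9-O6 distance of 1.36 Å at the path's product end.

C8-H8 breaks in this step. The computed structures have C8-H8 at 1.09 Å at the reactant end of the path and a C8-H8 distance of 1.35 Å at the transition state. The guess of 1.35 Å for C8-H8 is exactly the calculated value.

H8-O6 forms on the other side. For this bond the calculation gives H8-O6 of length 1.19 Å at the saddle point and an H8-O6 distance of 0.98 Å at the path's product end. The blind forecast of 1.18 Å for H8-O6 in the transition structure is 0.01 Å shorter than the calculated value. The thermal terms come from the potential without the correction.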